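Question: which bonds change when `C/[CH:5]=[CH:2]/[CH:3]=[CH:8]/OC` and `O=C/[CH:6]=[CH:7]/Cl` combine to give `CO[C@@H]1C=C[C@H](C)[C@@H](Cl)[C@@H]1C=O`, and what does each level of theory give for the barrier of that step?

Answer. Two bonds have to be made, C5-C7 and C8-C6, each a new bond between the two molecules. In the labelled reaction `CO/[CH:8]=[CH:3]/[CH:2]=[CH:5]/C.O=C/[CH:6]=[CH:7]/Cl>>CO[C@@H:8]1[CH:3]=[CH:2][C@H:5](C)[C@@H:7](Cl)[C@@H:6]1C=O` the chain of carbons in `CO/[CH:8]=[CH:3]/[CH:2]=[CH:5]/C` runs C8, C3, C2, C5, with the methoxy group on C8 and the methyl group on C5. In `O=C/[CH:6]=[CH:7]/Cl` the aldehyde group stands on C6 and the chlorine on C7. No bond is broken outright. C5-C2 drops to a single bond, C3-C8 drops to a single bond and C7-C6 drops to a single bond, while C2-C3 rises to a double bond. The product is thus a cyclohexene that carries four substituents on neighbouring ring carbons. At the saddle point the reacting atoms form a ring of six atoms, the chain C8 to C5 is s-cis and the approach is endo.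

How high is the climb to that saddle point, and what is the energy of the product against the starting molecules? One convention comes before any energy: unless something else is named, an energy here is an electronic energy at B3LYP-D3(BJ)/def2-SVP in the gas phase, and a barrier is counted from the separated molecules. The saddle point and the minima on both sides were optimised at B3LYP-D3(BJ)/def2-SVP, and every other level named below is a single point on those structures. At the geometry's own level the calculation finds a barrier of 7.7 kcal/mol in electronic energy above the separated molecules at B3LYP-D3(BJ)/def2-SVP in the gas phase. For the whole step it has a reaction energy of -37.7 kcal/mol in electronic energy between the separate, relaxed molecules of the two sides at B3LYP-D3(BJ)/def2-SVP in the gas phase.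

What do the other levels make of the same step? With the same basis set kept, in electronic energy in the gas phase, the change from B3LYP-D3(BJ)/def2-SVP to PBE0-D3(BJ)/def2-SVP//B3LYP-D3(BJ)/def2-SVP lowers the barrier, counted from the separated molecules, by 1.7 kcal/mol. The reaction energy there is a reaction energy of -46.3 kcal/mol in electronic energy between the separate, relaxed molecules of the two sides at PBE0-D3(BJ)/def2-SVP//B3LYP-D3(BJ)/def2-SVP in the gas phase.

Next come three levels that share one functional name and differ in basis set. For the one written with the shortest basis set name, the single points yield a barrier of 10.9 kcal/mol in electronic energy above the separated molecules at M06-2X/6-31G(d)//B3LYP-D3(BJ)/def2-SVP in the gas phase. Against the geometry's own level, in electronic energy in the gas phase, the change from B3LYP-D3(BJ)/def2-SVP to M06-2X/6-31G(d)//B3LYP-D3(BJ)/def2-SVP raises the barrier, counted from the separated molecules, by 3.2 kcal/mol. The second of the three has a barrier of 11.7 kcal/mol in electronic energy above the separated molecules at M06-2X/6-311+G(d,p)//B3LYP-D3(BJ)/def2-SVP in the gas phase. Here in electronic energy in the gas phase, the change from B3LYP-D3(BJ)/def2-SVP to M06-2X/6-311+G(d,p)//B3LYP-D3(BJ)/def2-SVP raises the barrier, counted from the separated molecules, by 4.0 kcal/mol. The third has a barrier of 14.7 kcal/mol in electronic energy above the separated molecules at M06-2X/def2-TZVP//B3LYP-D3(BJ)/def2-SVP in the gas phase. For it, in electronic energy in the gas phase, the change from B3LYP-D3(BJ)/def2-SVP to M06-2X/def2-TZVP//B3LYP-D3(BJ)/def2-SVP raises the barrier, counted from the separated molecules, by 7.0 kcal/mol. Its value for the whole step is a reaction energy of -37.8 kcal/mol in electronic energy between the separate, relaxed molecules of the two sides at M06-2X/def2-TZVP//B3LYP-D3(BJ)/def2-SVP in the gas phase.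

One level remains, and it comes to a barrier of 16.8 kcal/mol in electronic energy above the separated molecules at ωB97X-D/def2-TZVP//B3LYP-D3(BJ)/def2-SVP in the gas phase. Its value for the whole step is a reaction energy of -37.7 kcal/mol in electronic energy between the separate, relaxed molecules of the two sides at ωB97X-D/def2-TZVP//B3LYP-D3(BJ)/def2-SVP in the gas phase. As for the shift, in electronic energy in the gas phase, the change from B3LYP-D3(BJ)/def2-SVP to ωB97X-D/def2-TZVP//B3LYP-D3(BJ)/def2-SVP raises the barrier, counted from the separated molecules, by 9.0 kcal/mol.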